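What barrier, what length for the new bond and what kind of transition state belong to the step `C/[C:1]([CH:8]=[C:9](N)N)=[C:6](/C)N>>C[C:1]1=[CH:8][C:9](N)(N)[C:6]1(C)N`?

The forecaster thought of a ring closure: the conjugated diene running from C6 through C1 and C8 to C9 should twist its two ends together.

The drawings show what this involves. In the open chain C6 is doubly bonded to C1 and C8 is doubly bonded to C9, while C1 and C8 are joined by a single bond. C9 carries two amino groups, C6 carries one amino group and one methyl group, C1 carries one methyl group and C8 one hydrogen. In the drawn product the carbons C1, C8, C9 and C6 make a four-membered ring. C9-C6 forms, C9-C8 drops to a single bond, C6-C1 drops to a single bond, and C1-C8 rises to a double bond. C9 and C6 each end up with four bonds to atoms other than hydrogen.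

The forecaster reasoned that the three amino groups would feed electron density into the conjugated system. It expected this to make the open diene an unusually comfortable starting point. The forecaster judged that the closure should be clearly uphill. The forecaster expected the parent diene closure to be demanding already, and it reasoned that the loss of donor conjugation should add to that demand. It expected the barrier to lie above that of the parent closure, since the open diene would start out so comfortable. The forecaster inferred that an uphill closure would have a late transition state with the ring already fairly well defined. The forecaster expected C9-C6 at that point to be clearly shorter than a van der Waals contact and clearly longer than a normal single bond.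

The calculation takes over from here. For the energies, unless something else is named, an energy here is an electronic energy at ωB97M-V/def2-TZVP on geometries from B3LYP-D3(BJ)/def2-SVP in the gas phase, and a barrier is counted from the minimum at the reactant end of the path. On the course of the path, the path has a single stage. The height of the climb comes out as a 41.7 kcal/mol barrier in electronic energy above the minimum at the reactant end of the path at ωB97M-V/def2-TZVP//B3LYP-D3(BJ)/def2-SVP in the gas phase. The blind forecast of 40.0 kcal/mol for the barrier in electronic energy above the minimum at the reactant end of the path at ωB97M-V/def2-TZVP//B3LYP-D3(BJ)/def2-SVP in the gas phase lies 1.7 kcal/mol under the calculated value and counts as a hit. The energy of the whole step comes to a 14.3 kcal/mol reaction energy in electronic energy between the minima at the two ends of the path at ωB97M-V/def2-TZVP//B3LYP-D3(BJ)/def2-SVP in the gas phase.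

The new bond is next. The optimised structure has C9-C6 at 2.16 Å at the transition state. The forecast of 2.15 Å for C9-C6 is 0.01 Å shorter than the calculated value and counts as a hit. Next on the path stands C9-C6 at 1.63 Å at the product end of the path.

By bond order is meant the Wiberg bond order in the IAO basis, by charge the IAO charge, at B3LYP-D3(BJ)/def2-SVP. The calculation pairs C9 with a charge of 0.22 e at the reactant end of the path with C9 with a charge of 0.19 e at the transition state. On the other side of the new bond it pairs C6 with a charge of 0.09 e at the reactant end of the path with C6 with a charge of 0.08 e at the transition state.

The bonds at C9 show a bond order of 0.41 for C9-C6 and a bond order of 1.20 for C9-C8. The bonds at C1 show a bond order of 1.56 for C1-C8 and a bond order of 1.21 for C6-C1. C9-C6 stands at 45% of its change in bond order. As for the position of the transition state, the blind forecast that the transition state would be late does not hold: this is a central transition state.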